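Note to self, one step, drawn with its labels: `COC(=O)[CH:2]=[N+:4]=[N-:9].CC[C:8]#[C:5]C>>CC[C:8]1=[C:5](C)[C@@H:2](C(=O)OC)[N:4]=[N:9]1`.

On seeing these structures the forecaster thought that the ester group would pull electron density off C2. It reasoned that the two alkyl groups on the alkyne would push density into the triple bond.

As drawn, from left to right, this step is a 1,3-dipolar cycloaddition of a diazo compound to an alkyne.

Partner A is `COC(=O)[CH:2]=[N+:4]=[N-:9]`, which bears C2, N4 and N9, and partner B is `C[C:5]#[C:8]CC`, which bears C5 and C8. Reading the drawing: C2 carries the ester group and one hydrogen, and it is bonded to N4, which is bonded in turn to the terminal N9. C5 carries a methyl group and C8 an ethyl group, with a triple bond between them. Two new bonds are needed, C2-C5 and N9-C8, and these close a ring of five atoms: going round, C2, N4, N9, C8 and C5. The product is drawn with a double bond C5-C8, a double bond N4-N9 and a single bond C2-N4.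

Back to the forecast, for the numbers it committed to. The forecaster judged that the triple bond was not activated, and that this would keep the barrier in the range of a dipole meeting an unactivated alkyne. It expected the alkyl groups to stabilize positive character developing on the alkyne carbons. It also expected dispersion between the ethyl and ester chains to help. From this the forecaster guessed a figure for the barrier.

For the geometry, the forecaster argued that C2-C5 should lead. It reasoned that the carbon end of the diazo group would be the better-polarized site, and, mistakenly, that carbon-carbon bonds should set in at shorter separations than carbon-nitrogen bonds, though at equal bond order carbon-carbon bonds are as a rule the longer ones. It guessed a length for each forming bond, with N9-C8 the longer one. The forecaster concluded from those lengths and that barrier that the transition state would be central.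

Now the calculation. The path runs in one stage. How far apart are the reacting atoms at the saddle point? On the carbon side the optimised structure has a C2-C5 distance of 2.28 Å at the transition state. The forecast of 2.25 Å for C2-C5 turned out 0.03 Å too short, which counts as a hit. Across the ring, on the nitrogen side, the structure has an N9-C8 distance of 2.20 Å. The forecast of 2.45 Å for N9-C8 turned out 0.25 Å too long. The path ends at a C2-C5 distance of 1.51 Å at the product end of the path and an N9-C8 distance of 1.44 Å.

Next, the orbitals of the separated molecules. The calculation places the HOMO of partner A at -6.8 eV at B3LYP-D3(BJ)/def2-SVP and the LUMO of partner A at -2.0 eV at B3LYP-D3(BJ)/def2-SVP. Beside them stand the HOMO of partner B at -6.7 eV at B3LYP-D3(BJ)/def2-SVP and the LUMO of partner B at 1.2 eV at B3LYP-D3(BJ)/def2-SVP. Which pairing of these orbitals has the narrower gap? The gap from the HOMO of partner A to the LUMO of partner B at B3LYP-D3(BJ)/def2-SVP, 8.1 eV, is larger than the gap from the HOMO of partner B to the LUMO of partner A at B3LYP-D3(BJ)/def2-SVP, 4.7 eV.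

One convention for the energies from here on: energies are given in electronic energy at PBE0-D3(BJ)/def2-TZVP//B3LYP-D3(BJ)/def2-SVP in the gas phase and a barrier is counted from the separated molecules, unless something else is named. What does it cost to bend the two molecules into their saddle-point shapes? The electronic distortion energy of partner B at B3LYP-D3(BJ)/def2-SVP in the gas phase, 12.1 kcal/mol, is smaller than that of partner A, 22.3 kcal/mol. What comes back once they interact? The 22.3 kcal/mol of electronic energy to distort partner A, the 12.1 kcal/mol of electronic energy to distort partner B and the electronic interaction energy of -17.4 kcal/mol between them add up to the barrier of 17.0 kcal/mol in electronic energy above the separated molecules at B3LYP-D3(BJ)/def2-SVP in the gas phase.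

What does a continuum solvent do to that climb? At B3LYP-D3(BJ)/def2-SVP, in electronic energy, the SMD (solvation model based on density) continuum model of toluene in place of the gas phase raises the barrier, counted from the separated molecules, by 1.5 kcal/mol. For the other solvent, at B3LYP-D3(BJ)/def2-SVP, in electronic energy, the SMD (solvation model based on density) continuum model of acetonitrile in place of the gas phase raises the barrier, counted from the separated molecules, by 2.1 kcal/mol.

How high is the barrier across the methods? With the saddle point and the minima on both sides kept as optimised at B3LYP-D3(BJ)/def2-SVP, the barrier in electronic energy above the separated molecules in the gas phase comes to 17.0 kcal/mol at B3LYP-D3(BJ)/def2-SVP, 21.4 kcal/mol at M06-2X/6-311+G(d,p), 21.4 kcal/mol at ωB97M-V/def2-TZVP, 20.6 kcal/mol at ωB97X-D/def2-SVP and 19.2 kcal/mol at PBE0-D3(BJ)/def2-TZVP. The blind forecast of 16.5 kcal/mol for the barrier in electronic energy above the separated molecules at PBE0-D3(BJ)/def2-TZVP//B3LYP-D3(BJ)/def2-SVP in the gas phase turned out 2.7 kcal/mol too low. The step as a whole comes with a -50.0 kcal/mol reaction energy between the separate, relaxed molecules of the two sides, in electronic energy at PBE0-D3(BJ)/def2-TZVP//B3LYP-D3(BJ)/def2-SVP in the gas phase.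

On to the bonding at the saddle point: bond orders are Wiberg bond orders in the IAO basis and charges are IAO charges, at B3LYP-D3(BJ)/def2-SVP. The two new bonds stand at a C2-C5 bond order of 0.29 at the transition state and an N9-C8 bond order of 0.30. Among the bonds already drawn in the starting molecules, the structure has a C2-N4 bond order of 1.24, a C5-C8 bond order of 2.45 and an N4-N9 bond order of 2.29. Set against the whole path, C2-C5 stands at 29% of its change in bond order, and N9-C8 stands at 28% of its change in bond order. The saddle point also comes with a synchronicity of 0.97 at the transition state. On average the two forming bonds stand at 28% of their change in bond order at the transition state. The blind forecast that the transition state would be central does not hold: the transition state is early.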